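Let us begin with what the forecaster had in front of it: the two structures, the bonds that change, the level and the medium. It had no number from the calculation, no length and no energy. We draw the step on the board as `C[B:6](C)[CH2:7]/[CH:2]=[CH:1]/c1ccccc1>>C[B:6](C)[C@H:1](c1ccccc1)[CH:2]=[CH2:7]`.

As drawn, from left to right, this step is a 1,3-borotropic shift of an allylboron compound.

Let us read the drawing slowly. On the left, B6 carries two methyl groups and sits on the methylene end, C7. C7 is joined to C2, and C2 is joined by a double bond to C1, the carbon that bears the phenyl ring. On the right, boron sits on C1 and the methylene end has become a terminal alkene carbon. So B6-C1 forms and B6-C7 breaks, while C7-C2 rises to a double bond and C2-C1 drops to a single bond.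

What could one reason from that alone? The forecaster pictured boron bridging C7 and C1 through its empty p orbital. It reasoned that this orbital would already be aligned with the neighbouring pi system and that the shift would be facile. The forecaster argued that moving boron onto the benzylic carbon would break the conjugation between the phenyl ring and the double bond. That should leave the product somewhat above the reactant. The forecaster thought that the phenyl ring would stabilize partial negative charge at C1 and keep the barrier from climbing with the energy of reaction. The two methyl groups should blunt the Lewis acidity of boron and add a little to the barrier. The forecaster inferred a figure for the barrier from this balance. The forecaster reasoned that a product lying uphill should put the transition state past the midpoint. It expected B6-C1 to be shorter than B6-C7 at that point, with both stretched beyond a normal boron-carbon single bond.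

Now we turn to the calculation, and we take the height of the climb ahead of the geometry. Unless something else is named, an energy here is an electronic energy at ωB97M-V/def2-TZVP on geometries from B3LYP-D3(BJ)/def2-SVP in the gas phase, and a barrier is counted from the reactant at its lowest located minimum. With the saddle point and the minima on both sides kept as optimised at B3LYP-D3(BJ)/def2-SVP, the barrier in electronic energy above the reactant at its lowest located minimum in the gas phase comes to 16.2 kcal/mol at B3LYP-D3(BJ)/def2-SVP, 11.1 kcal/mol at M06-2X/6-31G(d), 11.9 kcal/mol at M06-2X/def2-TZVP, 14.4 kcal/mol at ωB97X-D/6-311+G(d,p) and 12.9 kcal/mol at ωB97M-V/def2-TZVP. The blind forecast of 16.0 kcal/mol for the barrier in electronic energy above the reactant at its lowest located minimum at ωB97M-V/def2-TZVP//B3LYP-D3(BJ)/def2-SVP in the gas phase was 3.1 kcal/mol too high.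

What does a continuum do to the climb? Going from the gas phase to the SMD (solvation model based on density) continuum model of acetonitrile at B3LYP-D3(BJ)/def2-SVP, in electronic energy, moves the barrier, counted from the reactant at its lowest located minimum, by 0.6 kcal/mol, which counts as about the same. Going from the gas phase to the SMD (solvation model based on density) continuum model of toluene at B3LYP-D3(BJ)/def2-SVP, in electronic energy, moves the barrier, counted from the reactant at its lowest located minimum, by 0.1 kcal/mol, which counts as about the same.

For the step as a whole, the calculation arrives at a reaction energy of 4.0 kcal/mol in electronic energy between the separate, relaxed molecules of the two sides at ωB97M-V/def2-TZVP//B3LYP-D3(BJ)/def2-SVP in the gas phase. The path has a single stage.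

Now the distances, starting with the bond that leaves boron. Our starting point is a B6-C7 distance of 1.59 Å at the reactant end of the path. Next comes a B6-C7 distance of 1.97 Å at the transition state. The forecast of 2.25 Å for B6-C7 was 0.28 Å too long.

We move across the board to the bond that boron makes. The optimised structure has a B6-C1 distance of 1.76 Å. The forecast of 2.10 Å for B6-C1 was 0.34 Å too long. The path then ends with a B6-C1 distance of 1.60 Å at the product end of the path.

Distances are one way of looking at the bonds, and the electron count is another. The charges are IAO charges and the bond orders are of Wiberg's kind, in the IAO basis, at B3LYP-D3(BJ)/def2-SVP. On boron we write B6 with a charge of 0.35 e at the reactant end of the path, and beside it B6 with a charge of 0.21 e at the transition state. On the methylene end we write C7 with a charge of -0.38 e at the reactant end of the path, and beside it C7 with a charge of -0.29 e at the transition state.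

Around boron the computed structure carries a bond order of 0.63 for B6-C1 and a bond order of 0.47 for B6-C7. Along the carbon chain we find a bond order of 1.39 for C7-C2 and a bond order of 1.15 for C2-C1.

How far have the two bonds on boron come? B6-C1 has made 67% of its change in bond order, and B6-C7 has made 54% of its change in bond order. On average the two forming and breaking bonds stand at 60% of their change in bond order.

That brings us to the position of the saddle point along the path: the blind forecast that the transition state would be late holds: the transition state is late.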